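A: Start from the reactant as drawn, `c1ccc([C@H:2]([CH:9]=[CH2:3])[O:7][C:1]#[N:6])cc1`. C2 carries four different things: a phenyl ring, a hydrogen, the vinyl group made of C9 and C3, and the oxygen O7 of a cyanate group. O7 is bonded to C1, and C1 is triply bonded to N6, which is the free end of the chain.

B: Which atoms can reach each other?

A: Count along the chain: C2, O7, C1, N6 on one side, C9 and C3 on the other. N6 and C3 are the two ends. N6-C3 forms and O7-C2 breaks, and the reacting atoms form a ring of six atoms at the transition state. In the drawn product C2-C9 rises to a double bond next to the phenyl ring, and C9-C3 drops to a single bond. C1-O7 rises to a double bond, C1-N6 drops from a triple to a double bond, and the nitrogen end becomes an isocyanate group.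

B: Where is the fork, if the bonds are the same?

A: In the new double bond between C2 and C9. One path, the Z-alkene path, gives `O=C=NC/C=C\c1ccccc1`. The other path, the E-alkene path, gives `O=C=NC/C=C/c1ccccc1`. The whole labelled change on the Z-alkene side is `c1ccc([C@H:2]([CH:9]=[CH2:3])[O:7][C:1]#[N:6])cc1>>c1ccc(/[CH:2]=[CH:9]\[CH2:3][N:6]=[C:1]=[O:7])cc1`.

B: What would one say from the structures alone?

A: The forecaster pictured a chair-shaped ring in both paths, and it thought that they would differ only in where the phenyl group on C2 points. On the way to the E-alkene the phenyl group was expected to be pseudoequatorial. On the way to the Z-alkene it was expected to be pseudoaxial, leaning toward the hydrogen on C9 (a mistake, as a phenyl group that ends up cis to C3 points away from that hydrogen) and toward the incoming nitrogen. The forecaster reasoned that this would also twist the phenyl ring out of overlap with the developing double bond. The forecaster expected that the E-alkene path would have the lower barrier. It reasoned that an open ring should soften the axial penalty, so the gap should stay limited.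

B: Conventions before any energy, please.

A: For everything that comes now, the level is ωB97M-V/def2-TZVP//B3LYP-D3(BJ)/def2-SVP in the gas phase and the energies are given in electronic energy, unless something else is named; a barrier is counted from the reactant at its lowest located minimum. On the order of the two barriers: the blind forecast that the E-alkene path would have the lower barrier holds: the barrier in electronic energy above the reactant at its lowest located minimum at ωB97M-V/def2-TZVP//B3LYP-D3(BJ)/def2-SVP in the gas phase on the E-alkene path, 14.7 kcal/mol, is lower than that on the Z-alkene path, 18.1 kcal/mol.

B: And the size of the difference?

A: The blind forecast of 2.5 kcal/mol for the gap by which the E-alkene path would lie below the other, both barriers taken in electronic energy above the reactant at its lowest located minimum at ωB97M-V/def2-TZVP//B3LYP-D3(BJ)/def2-SVP in the gas phase, came out 0.9 kcal/mol too small, which counts as a hit. In the computed numbers, the barrier in electronic energy above the reactant at its lowest located minimum at ωB97M-V/def2-TZVP//B3LYP-D3(BJ)/def2-SVP in the gas phase of the Z-alkene path lies 3.4 kcal/mol above that of the E-alkene path. As a verdict, the E-alkene path is favoured over the Z-alkene path, of the paths computed.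

B: Now take me to the two saddle points. What are the distances?

A: The optimised Z-alkene structure has 2.58 Å for N6-C3 and 2.05 Å for O7-C2 at the Z-alkene transition state. Its E-alkene counterpart has 2.68 Å for N6-C3 and 2.00 Å for O7-C2 at the E-alkene transition state.

B: How far has each bond come?

A: A word on the measure: the bond orders are of Wiberg's kind, in the IAO basis, at B3LYP-D3(BJ)/def2-SVP. By that measure, at the Z-alkene transition state, N6-C3 is less advanced than O7-C2, and at the E-alkene transition state, O7-C2 is further along than N6-C3. Set side by side, the two paths are about the same in the share of its change in bond order that N6-C3 has made and the share of its change in bond order that O7-C2 has made, all at the transition state. On the position along the path, the transition state is early in both paths.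

B: Do the products differ in energy?

A: For the two product sides, the reaction energy in electronic energy between the separate, relaxed molecules of the two sides at ωB97M-V/def2-TZVP//B3LYP-D3(BJ)/def2-SVP in the gas phase on the E-alkene path, -28.4 kcal/mol, is lower than that on the Z-alkene path, -26.9 kcal/mol.

B: Does the gap stay at the level of the geometries?

A: There, the barrier in electronic energy above the reactant at its lowest located minimum at B3LYP-D3(BJ)/def2-SVP in the gas phase on the E-alkene path, 9.2 kcal/mol, is lower than that on the Z-alkene path, 11.9 kcal/mol.

B: And the N6-C3 distance at the transition state, set against the barrier?

A: In this pair the lower barrier in electronic energy above the reactant at its lowest located minimum at ωB97M-V/def2-TZVP//B3LYP-D3(BJ)/def2-SVP in the gas phase goes with the longer N6-C3 distance at the transition state.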